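Bonds to make and break, read off the drawn step: `n1cc(OCc2ccnc3cccnc32)c(cc1OC)[CH:10]=[O:5].[CH:2](=[CH:11]/[N:7]1CCC[C@H]1[C:8](=O)[OH:1])/C>>n1c2c(ccnc2ccc1)COc1c([C@H:10]([OH:5])[C@H:2](C)/[CH:11]=[N+:7]2\[C@@H](CCC2)[C:8]([O-:1])=O)cc(nc1)OC`. C10-C2 forms. O5-H1 forms. H1-O1 breaks. That is two bonds made and one broken. C11-C2 becomes a single bond. C10-O5 becomes a single bond. N7-C11 rises to a double bond. In the product N7 bears a formal positive charge and O1 a formal negative charge. The former H1 is bonded to O5 there, and C10 carries that hydroxyl group. C2 keeps its methyl group and gains C10 as a neighbour.

The drawing shows an addition of a proline enamine to an aldehyde.

Now the open questions. How high is the barrier of this step? Which kind of energy does that word mean? From which zero do I count it? I commit to one setting before any number: barriers count from the isolated molecules, as gas-phase electronic energy, unless said otherwise. The source of both geometries and energies is the neural network potential OrbMol v2.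

I begin with the bare electronic energy. The step faces a barrier that comes to 3.3 kcal/mol in electronic energy above the separated molecules. Now I go on to free energy. Low modes after Grimme means this: each vibration's entropy lies between that of a harmonic oscillator and that of a free rotor, the softer the vibration the closer to the rotor, while zero-point energy and enthalpy stay harmonic. In the calculation the step now faces a barrier that comes to 20.8 kcal/mol in free energy (low modes treated after Grimme, at 298 K and 1 atm) above the isolated molecules. Free energy in place of electronic energy raises the barrier measured from the isolated molecules by 17.5 kcal/mol. A single starting conformer lies behind the barrier.

That closes the kind of energy. Next comes the zero. Do I count from the molecules apart, or from the two partners in contact? I take the second option in electronic energy, and this step shows a barrier that comes to 15.5 kcal/mol in electronic energy above the partners' complex. The electronic barrier is 12.2 kcal/mol higher from the two partners' complex than from the isolated molecules. I stay with that zero and turn to free energy, where this step shows a barrier that comes to 17.0 kcal/mol in free energy above the complex of both partners.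

One question remains: where does the step lead? This step has a reaction energy that comes to -5.7 kcal/mol in electronic energy from the first minimum to the last (the zero here is the complex, not the separate molecules). The potential was trained to match ωB97M-V with def2-TZVPD. A shift fitted to DFT on similar steps lowered the energy of the saddle point by three tenths of a kcal/mol. Zero-point energy is missing from the electronic energies, and a hydrogen moves in this step.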